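`[BH3-:6][NH3+:1].C/[N:3]=[CH:4]/c1cccc(OC(F)(F)F)c1`

H1-N3 and H6-C4 have to form, and H1-N1 and B6-H6 have to break, in the reaction as drawn, whose atoms carry these labels: `[BH3-:6][NH3+:1].C/[N:3]=[CH:4]/c1cccc(OC(F)(F)F)c1>>[BH2:6][NH2:1].C[NH:3][CH2:4]c1cccc(OC(F)(F)F)c1`. The step drawn here, read from left to right, is a transfer of two hydrogens from an amine borane to an imine. On the left stands ammonia borane, in which boron B6 is joined to nitrogen N1, with three hydrogens on each of them; H6 is one of those on B6, and H1 is one of those on N1. The drawing puts a formal negative charge on B6 and a formal positive charge on N1. Beside it stands the imine, with a double bond between N3 and C4. N3 carries a methyl group, and C4 carries one hydrogen and a benzene ring; the methyl group and the ring are trans across the double bond. That ring has a trifluoromethoxy group meta to C4. H1 passes from N1 to N3, and H6 passes from B6 to C4. C4-N3 drops to a single bond. On the right, one product is aminoborane, with two hydrogens on B6, two on N1 and no formal charge on either atom. The other product is a neutral amine: N3 bears the methyl group, the former H1 and C4, while C4 is a methylene carbon that bears the former H6, its original hydrogen, N3 and the ring. The energies are electronic, in the gas phase; only the level of the energy changes: the geometries are those of B3LYP-D3(BJ)/def2-SVP; each reaction energy is taken between the separate, relaxed molecules of the two sides. This step's reaction energy is -26.3 kcal/mol at M06-2X/def2-TZVP and -25.6 kcal/mol at ωB97M-V/def2-TZVP: the reaction energy shifts by +0.7 kcal/mol. In this class, with 127 steps counted, the shift has its median at +1.2 kcal/mol; +0.8 kcal/mol to +1.6 kcal/mol holds eight of ten; this step is among those counted and lies under that span. As to a further step of the class, its reaction energy at M06-2X/def2-TZVP plus 1.2 kcal/mol stands for the one at ωB97M-V/def2-TZVP, usually to within 0.4 kcal/mol, that span's farthest reach from its median; the margin is on the shift between the two levels alone, not on how accurate either level is. Worked on this step, -26.3 kcal/mol plus 1.2 kcal/mol makes -25.1 kcal/mol; at ωB97M-V/def2-TZVP the calculation gives -25.6 kcal/mol; 0.5 kcal/mol apart, outside the margin.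

How often such an estimate holds was counted on some computed cases of the class; for further cases it may hold less often.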